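The question: how high is the barrier of the step below, and which number does "the barrier" stand for in each kind of energy?

The reaction as drawn is `CO[C:5]([CH:4]=[CH2:1])=[CH2:3].C[C:2]#[C:8]C#N>>CO[C:5]1=[CH:4][CH2:1][C:8](C#N)=[C:2](C)[CH2:3]1`. On the left, C5 carries the methoxy group and is bonded to both C3 and C4, while C1 and C3 are the two methylene ends. In the other molecule, C2 carries a methyl group, C8 carries a cyano group, and a triple bond joins these two atoms. On the right, two new bonds stand in place, C1-C8 and C3-C2, and the drawn product holds a ring of six atoms. C4-C5 rises to a double bond, C1-C4 drops to a single bond, and C5-C3 drops to a single bond. C8-C2 is drawn triple on the left and double on the right. The step drawn here, read from left to right, is a Diels-Alder reaction with an alkyne as the dienophile.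

How high does the saddle point stand above the two separate molecules? What becomes of that figure as zero-point energy, enthalpy, free energy, the treatment of low modes and the standard state enter in turn? And where does the step end?

Here the level is ωB97M-V/def2-TZVP//B3LYP-D3(BJ)/def2-SVP in the gas phase, energies are told in electronic energy and a barrier is measured from the separated molecules, save where something else is named. The starting figure for this saddle point is a barrier that comes to 24.2 kcal/mol in electronic energy above the separated molecules at ωB97M-V/def2-TZVP//B3LYP-D3(BJ)/def2-SVP in the gas phase.

Zero-point energy enters next, and the step then has a barrier that comes to 25.4 kcal/mol in electronic energy with zero-point energy above the separated molecules at ωB97M-V/def2-TZVP//B3LYP-D3(BJ)/def2-SVP in the gas phase. At B3LYP-D3(BJ)/def2-SVP in the gas phase, electronic energy with zero-point energy in place of electronic energy raises the barrier, counted from the separated molecules, by 1.2 kcal/mol.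

With enthalpy as the measure, the step shows a barrier that comes to 24.8 kcal/mol in enthalpy above the separated molecules at ωB97M-V/def2-TZVP//B3LYP-D3(BJ)/def2-SVP in the gas phase. At B3LYP-D3(BJ)/def2-SVP in the gas phase, enthalpy in place of electronic energy moves the barrier, counted from the separated molecules, by 0.6 kcal/mol: the two values count as about the same.

The harmonic free energy is the next kind, and it gives a barrier that comes to 37.2 kcal/mol in free energy (harmonic, 1 atm) above the separated molecules at ωB97M-V/def2-TZVP//B3LYP-D3(BJ)/def2-SVP in the gas phase. At B3LYP-D3(BJ)/def2-SVP in the gas phase, free energy (harmonic, 1 atm) in place of electronic energy raises the barrier, counted from the separated molecules, by 13.0 kcal/mol. Treating the low modes after Grimme leads to a barrier that comes to 37.7 kcal/mol in free energy (low modes after Grimme, 1 atm) above the separated molecules at ωB97M-V/def2-TZVP//B3LYP-D3(BJ)/def2-SVP in the gas phase.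

The standard state is the remaining choice. The standard state of a free energy for dissolved species is the reference concentration at which each species is counted, in place of the reference pressure used for a gas. On that footing the harmonic treatment yields a barrier that comes to 35.3 kcal/mol in free energy (harmonic, 1 M) above the separated molecules at ωB97M-V/def2-TZVP//B3LYP-D3(BJ)/def2-SVP in the gas phase. The treatment after Grimme, on the same footing, yields a barrier that comes to 35.8 kcal/mol in free energy (low modes after Grimme, 1 M) above the separated molecules at ωB97M-V/def2-TZVP//B3LYP-D3(BJ)/def2-SVP in the gas phase.

The remaining question is where the step leads. The step has a reaction energy of -55.5 kcal/mol in electronic energy between the minima at the two ends of the path at B3LYP-D3(BJ)/def2-SVP in the gas phase. The path shows a reaction energy of -57.6 kcal/mol in electronic energy between the minima at the two ends of the path at ωB97M-V/def2-TZVP//B3LYP-D3(BJ)/def2-SVP in the gas phase.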